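`C[SiH:5](C)[CH2:3][CH:4]=[O:8]>>C[SiH:5](C)[O:8][CH:4]=[CH2:3]`

`CCC(=O)[C:4](=[O:8])[CH2:3][SiH:5](C)C>>CCC(=O)[C:4]([O:8][SiH:5](C)C)=[CH2:3]`

Taken from left to right as drawn, the one reaction is a 1,3-shift of a silyl group from carbon to oxygen and so is the other.

One group separates the two reactions: C4 bears a hydrogen atom in the hydrogen member and a propanoyl group in the propanoyl member. The left-hand side of the hydrogen member is an aldehyde: C4 is its carbonyl carbon, double-bonded to O8, and the methylene carbon C3 next to it carries the dimethylsilyl group through Si5. The left-hand side of the propanoyl member is a ketone with the same silyl-bearing methylene carbon, and the propanoyl group places a second carbonyl group on the carbon adjacent to O8's carbon. The right-hand side of each reaction is a silyl enol ether with a terminal methylene end at C3. There Si5-O8 forms and Si5-C3 breaks, while C3-C4 rises to a double bond and C4-O8 drops to a single bond. The changed group sits directly on C4, an atom whose bonds change, on both sides of the reaction. On the left-hand side it is attached to the carbon of the carbonyl group that holds O8; on the right-hand side it is attached to the alkene carbon that bears O8, joined in each case through its own carbonyl carbon.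

One definition serves both members: right-hand side less left-hand side, taken between the reactant and the product, each at its lowest located minimum; lower means more negative or less positive, and a lower member is named only where the two differ by more than 1.0 kcal/mol; what is compared throughout is the electronic reaction energy in the gas phase; the four numbers rest on the structures optimised at B3LYP-D3(BJ)/def2-SVP.

At B3LYP-D3(BJ)/def2-SVP, -9.5 kcal/mol is computed as the reaction energy of the hydrogen member, -11.4 kcal/mol as that of the propanoyl member; the two differ by 1.9 kcal/mol, with the propanoyl member the lower.

The reaction energies at ωB97M-V/def2-TZVP are -11.5 kcal/mol (the hydrogen member) and -12.6 kcal/mol (the propanoyl member); the two differ by 1.1 kcal/mol, with the propanoyl member the lower.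

On paper, the propanoyl member's reaction forwards and the hydrogen member's backwards add up to an exchange, whose energy is the propanoyl member's reaction energy less the hydrogen member's.

On going from B3LYP-D3(BJ)/def2-SVP to ωB97M-V/def2-TZVP the reaction energy of the hydrogen member shifts by -2.0 kcal/mol, the one of the propanoyl member by -1.2 kcal/mol; the difference reads -1.9 kcal/mol at B3LYP-D3(BJ)/def2-SVP and -1.1 kcal/mol at ωB97M-V/def2-TZVP and so changes by 0.8 kcal/mol.

For this class the count runs over 196 pairs, which draw on 185 reactions: 0.6 kcal/mol is the median size of a difference's change, 1.6 kcal/mol that of a reaction energy's shift; in eight pairs out of ten the change is 1.2 kcal/mol or less; ranking is possible at B3LYP-D3(BJ)/def2-SVP for 145 pairs: at ωB97M-V/def2-TZVP the ranking comes out the same in 129, opposite in none, too close to call in 16; this pair was itself counted.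

In the case of one more pair from this class, no correction is applied: the difference at B3LYP-D3(BJ)/def2-SVP is taken over at ωB97M-V/def2-TZVP, and eight times out of ten that misses by 1.2 kcal/mol or less; the ranking is kept in 129 of 145 ranked pairs; one reaction energy alone shifts by 1.6 kcal/mol in the median, at least double the 0.6 kcal/mol of a difference; the 1.2 kcal/mol reflects how the differences scatter, not how accurate either level is.

This pair's own difference changes by 0.8 kcal/mol between the two settings, within the rule's 1.2 kcal/mol; the ranking is the same both times: the propanoyl member lies lower at B3LYP-D3(BJ)/def2-SVP and at ωB97M-V/def2-TZVP.

How often such an estimate holds was counted on some computed cases of the class; for further cases it may hold less often.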